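How high is the barrier for this step? Turn to the drawing first, and read it before touching any energy: `CC(=O)NC[C@@H]1CN(c2c(F)cc([C:4](C)=[O:3])cc2F)C(=O)O1.[RuH:5]<-1<-2<-3<-4<-56(<-[NH2:1]CC[N]6S(=O)(=O)C)<-[cH]6[c]5([cH]4[c]3(C)[cH]1[c]62C)C>>CC(=O)NC[C@@H]1CN(c2c(F)cc([C@@H:4](C)[OH:3])cc2F)C(=O)O1.[Ru:5]1<-2<-3<-4<-5<-6(<-[cH]7[c]2([cH]3[c]6([cH]4[c]57C)C)C)[NH:1]CC[N]1S(=O)(C)=O`. The source of energies and structures is OrbMol v2, a neural network potential. Arrows mark atoms through which ligands lend electrons to the metal, and arrows from neighbouring carbons stand together for one side-on hold. The ligands on Ru5 at the start include mesitylene and a mesylated ethylenediamine. Now take what sits on the metal: Ru5 holds H5 directly, N1 is bonded to Ru5 and carries H1, and the other nitrogen of the chelate ring, bearing the mesyl group, is bonded to Ru5 as well. The partner molecule is a ketone, in which C4 is bonded to O3, to a methyl group and to a fluorinated aryl ring that also bears an oxazolidinone with an acetamide side chain. As drawn, the step is a transfer of two hydrogens, one from ruthenium and one from nitrogen, to a carbonyl group. As the drawing has it, C4-H5 and O3-H1 form, and Ru5-H5 and N1-H1 break. This is a single step of the cycle, from a complex treated as already formed. At the start and at the end the two molecules form a single complex.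

The forecaster saw the drawing, the kind of step, the method and a note on the starting form, but no number. The forecaster pictured a concerted but uneven passage, with the hydride leaving the metal first and the proton following behind it. It reasoned that N1-H1 stayed hydrogen-bonded to O3 throughout, polarizing the carbonyl and holding the ketone in place. It judged C4 a fairly good hydride acceptor, as the fluorines drain the aromatic ring even though the ring nitrogen para to C4 gives some density back, and it took the electron-rich mesitylene and the anionic sulfonamide nitrogen to make H5 reasonably hydridic. It weighed the placement of the aryl group as cheap in bulk, though it gave up any attraction between the arenes, and it concluded that the climb from a hydrogen-bonded start was a small one. It expected charge to separate at the saddle point, with an alkoxide-like oxygen held by H1, and reasoned that, with nothing around the complex to carry that charge, the proton stayed near O3 and the saddle came early to midway along the hydride's path, with C4-H5 still long and Ru5-H5 only a little stretched. It set the strong C4-H5 and O3-H1 bonds against the lost Ru5-H5 and N1-H1 bonds and the unsaturated amido centre at the metal. It credited the mesyl group with steadying that centre, let the alcohol stay hydrogen-bonded to it, and expected a nearly thermoneutral step, slightly uphill.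

Now turn to what the calculation found. OrbMol v2 aims to copy ωB97M-V/def2-TZVPD; a small network trained at that level on similar steps corrected its electronic energies. Electronic energies include no zero-point energy, and a hydrogen moves in this step. Gas-phase electronic energy is meant, counted from the starting minimum. The answer to the opening question is a climb of 20.8 kcal/mol to the saddle point. A single arrangement and conformer of the partners was followed, and a lower one is not ruled out. For the barrier the guess came to 7.0 kcal/mol, 13.8 kcal/mol too low. The end lies 1.5 kcal/mol above the start, leaving an activation barrier of 19.3 kcal/mol for the way back. For the end minus the start the forecast stood at 2.0 kcal/mol, 0.5 kcal/mol too high.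

Next come the atoms in motion. The hydride still bridges metal and carbon at the saddle point, nearer to carbon, while the proton is on the move. At the top of the barrier C4-H5 comes to 1.22 Å. For C4-H5 at the transition state the guess was 1.52 Å, 0.30 Å too long. At the top of the barrier Ru5-H5 is 1.91 Å. On Ru5-H5 in the transition structure the forecaster said 1.74 Å, which is 0.17 Å too short. At the top of the barrier N1-H1 stands at 1.17 Å, and O3-H1 stands at 1.34 Å at the top of the barrier. At the top of the barrier O3-C4 measures 1.33 Å, and Ru5-N1 reads 2.09 Å at the top of the barrier. At the top of the barrier the angle Ru5-H5-C4 comes to 154°, and at the top of the barrier the angle N1-H1-O3 comes to 167°. The aromatic ring on C4 points away from the ring ligand of Ru5, and the opposite arrangement was not computed. Bond lengths at the start and the end are left out, as too few were checked. A stop on the way, at an ion pair in which only the hydride has moved, is not ruled out by this method, and it would mean a second saddle point.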